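`[CH:2]#[N+:5][CH2-:3].C[N:8]=[CH2:7]`

A methyl group on N8 is the one group other than hydrogen on the four atoms where new bonds end in the step drawn as `[CH:2]#[N+:5][CH2-:3].C[N:8]=[CH2:7]>>C[N:8]1[CH2:3][N:5]=[CH:2][CH2:7]1`. The step drawn here, read from left to right, is a 1,3-dipolar cycloaddition of a nitrile ylide to an imine. The nitrile ylide `[CH:2]#[N+:5][CH2-:3]` is a chain of three heavy atoms, with a positive formal charge on N5, a negative formal charge on the methylene end C3, and a single hydrogen on C2 at the other end. The imine `C[N:8]=[CH2:7]` has its double bond between N8 and the methylene carbon C7. The product `C[N:8]1[CH2:3][N:5]=[CH:2][CH2:7]1` is one molecule with a five-membered ring of three carbon atoms and two nitrogen atoms. On the product side, C2-C7 is a new bond and C3-N8 is a new bond. C7-N8 drops to a single bond. The carbon-nitrogen triple bond of the ylide stands as a carbon-nitrogen double bond in the product, and the product is drawn with no formal charge. No two atoms bonded on the reactant side are parted on the product side. The level is B3LYP-D3(BJ)/def2-SVP in the gas phase, for geometries and harmonic frequencies too; in this class two molecules become one; a reaction energy here is the product side's energy less the reactant side's, taken between the separate, relaxed molecules of the two sides; 298.15 K, every species an ideal gas at 1 atm. For this step the calculation gives a reaction energy of -62.7 kcal/mol in electronic energy and of -44.1 kcal/mol in free energy: its correction is +18.6 kcal/mol. By itself the entropy term is +13.9 kcal/mol: of two molecules' translation and rotation only one molecule's is left in the product; beside the entropy term stands +4.7 kcal/mol of zero-point energy and thermal enthalpy. Over all 22,021 computed steps in which two molecules become one, whatever their class, none larger than 28 non-hydrogen atoms, +18.1 kcal/mol is the median correction, and from +16.1 kcal/mol to +19.7 kcal/mol lie four in five; so a step of no known class is estimated by its electronic reaction energy plus 18.1 kcal/mol, with 2.0 kcal/mol as the margin. That count is mostly of cycloadditions, though, and a whole class of any kind can lie outside its margin, often at about 15 kcal/mol. In this one class 45 steps are counted: median correction +19.3 kcal/mol, four fifths of them between +18.7 kcal/mol and +20.1 kcal/mol; this step lies under that range. The class's rule gives a further step's reaction energy in free energy as its electronic reaction energy plus 19.3 kcal/mol, give or take 0.8 kcal/mol, that range's farthest reach from its median; what the margin covers is the correction's spread, not the error of a reaction energy. The coarser rule, worked on this step, gives -44.6 kcal/mol where the calculation has -44.1 kcal/mol: 0.5 kcal/mol apart, inside the coarser rule's margin of 2.0 kcal/mol. The class's rule on this step: -62.7 kcal/mol plus 19.3 kcal/mol gives -43.4 kcal/mol, 0.7 kcal/mol from the computed -44.1 kcal/mol, inside the class's margin of 0.8 kcal/mol; here the coarser rule comes nearer; since the class's margin is the longer side of the class's range, a step beyond the end nearer the median can still lie inside that margin.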